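Which bonds change in the step `CO[C@:4]1(c2ccncc2)[CH:2]=[CH:1][C:7]1=O>>CO/[C:4](c1ccncc1)=[CH:2]\[CH:1]=[C:7]=O`, and what does its barrier come to on two kinds of calculation, set beside the other steps of its class?

C4 carries two groups beyond its ring bonds: a methoxy group, attached through oxygen, and a pyridyl ring, joined at the ring carbon opposite the pyridine nitrogen. C7, next to it, is the carbonyl carbon and carries the ketone oxygen. C1 and C2 carry one hydrogen each; C1 stands next to C7 and C2 next to C4. The step drawn here, read from left to right, is an electrocyclic ring opening of a cyclobutenone to a vinylketene.

The reactant `CO[C@:4]1(c2ccncc2)[CH:2]=[CH:1][C:7]1=O` is a four-membered ring of C4, C2, C1 and C7, with a double bond between C1 and C2. C4 is its one stereocentre and has no hydrogen. One bond breaks: C7-C4, the bond between the carbonyl carbon and the stereocentre, so the ring opens to a chain of the same four carbons. C1-C2 drops to a single bond. C7-C1 rises to a double bond, and C2-C4 rises to a double bond. The drawn structures show no change at the bonds to the methoxy group, the pyridyl ring or the ketone oxygen. In the product `CO/[C:4](=[CH:2]\[CH:1]=[C:7]=O)c1ccncc1`, an open chain, C7 is the ketene end and bears two double bonds, one to C1 and one to the oxygen. C4 is now a trigonal alkene carbon, and as drawn its methoxy group stands on the same side of C2-C4 as C1.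

Geometries from B3LYP-D3(BJ)/def2-SVP; on them electronic energies in the gas phase, barriers from the minimum at the reactant end of the path. +6.4 kcal/mol: by so much this step's barrier moves from B3LYP-D3(BJ)/def2-SVP, 26.0 kcal/mol, to ωB97M-V/def2-TZVP, 32.4 kcal/mol. Of its class 91 steps are computed alike: for them that move has a median of +4.1 kcal/mol, and eight of ten lie between +2.9 kcal/mol and +5.2 kcal/mol: this step lies over the upper end of that span. In eight of ten or more of these steps the class's median, added to the barrier at B3LYP-D3(BJ)/def2-SVP, gave the barrier at ωB97M-V/def2-TZVP to within 1.2 kcal/mol: on a next step of the class computed alike allow for that much. For this step the sum is 30.1 kcal/mol and the barrier at ωB97M-V/def2-TZVP 32.4 kcal/mol: 2.3 kcal/mol apart, outside the allowance.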